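`[CH2:3]=[O+:2][O-:1].CCS[CH:9]=[CH2:8]>>CCS[CH:9]1[CH2:3][O:2][O:1][CH2:8]1`

`[CH2:3]=[O+:2][O-:1].CC(C)(C)[CH:9]=[CH2:8]>>CC(C)(C)[CH:9]1[CH2:3][O:2][O:1][CH2:8]1`

One class holds both reactions shown: taken from left to right as drawn, either one is a 1,3-dipolar cycloaddition of a carbonyl oxide to an alkene.

One group separates the two reactions: C9 bears an ethylthio group in the ethylthio member and a tert-butyl group in the tert-butyl member. On the left-hand side of each stand two molecules: the carbonyl oxide, with O1 attached to O2 and O2 doubly bonded to C3, and an alkene, with C8 doubly bonded to C9. O2 carries a positive formal charge and O1 a negative one. The right-hand side of each is one molecule, a saturated five-membered ring of three carbon atoms and two oxygen atoms. In both reactions the new bonds are C3-C9 and O1-C8, C3-O2 drops to a single bond, C9-C8 drops to a single bond, and the formal charges are gone. No bond is gone entirely. The varied group sits on an atom whose bonds change, on either side: on the right-hand side C9 is the ring atom joined to C3 and C8.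

The structures of reactants and products were optimised once, in the gas phase, and both media use them; the level B3LYP-D3(BJ)/def2-SVP and electronic energy are common to the four reaction energies; either member's reaction energy is a difference between the separate, relaxed molecules of the two sides: right-hand side less left-hand side; two reaction energies within 1.0 kcal/mol of each other are too close to call; otherwise the more negative one is named as the lower.

In the gas phase, -64.0 kcal/mol is computed as the reaction energy of the ethylthio member, -66.7 kcal/mol as that of the tert-butyl member: the tert-butyl member is lower in reaction energy by 2.7 kcal/mol.

In a conductor-like polarizable continuum model of acetonitrile the ethylthio member shows a reaction energy of -59.5 kcal/mol, the tert-butyl member one of -63.0 kcal/mol, so that the tert-butyl member lies 3.5 kcal/mol lower.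

The difference, the tert-butyl member's reaction energy less the ethylthio member's, is what a formal exchange would cost or give: the tert-butyl member's reaction forwards together with the ethylthio member's backwards.

The step from the gas phase to the conductor-like model of acetonitrile changes the reaction energy of the ethylthio member by +4.5 kcal/mol and that of the tert-butyl member by +3.7 kcal/mol; that takes the difference from -2.7 kcal/mol to -3.5 kcal/mol: a change of 0.8 kcal/mol.

Within the class (196 counted pairs from 175 reactions), by size, reaction energies shift by 4.6 kcal/mol in the median and differences change by 0.6 kcal/mol; eight in ten differences change by no more than 1.1 kcal/mol; for the 136 pairs that can be ranked in the gas phase, the ranking in the conductor-like model of acetonitrile is the same in 127, reversed in none and too close to call in 9; that count includes this pair.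

If a further pair from the class is to be judged, carry the difference in the gas phase over unchanged; eight times out of ten the difference in the conductor-like model of acetonitrile lies within 1.1 kcal/mol of that; the lower member stays the lower in 127 of 136 pairs that can be ranked; single reaction energies are shifted at least twice as much, 4.6 kcal/mol against 0.6 kcal/mol in the median; the counts compare one setting with the other and give no verdict on the continuum model.

This pair: a change of 0.8 kcal/mol in the difference, within the 1.1 kcal/mol that covers eight pairs in ten; in the gas phase as in the conductor-like model of acetonitrile, the lower reaction energy belongs to the tert-butyl member.

How often such an estimate holds was counted on some computed cases of the class; for further cases it may hold less often.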